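How far does the barrier of this step differ from one level of theory to the next?

Let us start from the drawn reaction, `[CH:5]#[N+:3][CH2-:8].COC(=O)O[CH:4]=[C:6](C)C>>COC(=O)O[C@H:4]1[CH2:8][N:3]=[CH:5][C:6]1(C)C`. On the left, C5 carries one hydrogen and a triple bond to N3, which bears the formal plus charge, and C8 is a methylene end with the formal minus charge. In the alkene, C4 carries one hydrogen and the oxygen of the methyl carbonate group, while C6 carries two methyl groups. As drawn, from left to right, this step is a 1,3-dipolar cycloaddition of a nitrile ylide to an alkene. C5-C6 and C8-C4 are new bonds, C6-C4 drops to a single bond, C5-N3 drops to a double bond, and the drawn product has a five-membered ring of C4, C8, N3, C5 and C6.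

The saddle point and the minima on both sides were optimised at B3LYP-D3(BJ)/def2-SVP, and every other level here is a single point on those geometries. How high is the barrier at the geometry's own level, and what is the reaction energy? What does each other level give for these two quantities, and how far does each barrier lie from the reference?

One convention comes before any energy: unless something else is named, an energy here is an electronic energy at B3LYP-D3(BJ)/def2-SVP in the gas phase and a barrier is counted from the separated molecules. The geometry's own level gives this step an 8.0 kcal/mol barrier at B3LYP-D3(BJ)/def2-SVP in the gas phase, in electronic energy, above the separated molecules. For the two sides, the calculation has a reaction energy of -68.2 kcal/mol at B3LYP-D3(BJ)/def2-SVP in the gas phase, in electronic energy, between the separate, relaxed molecules of the two sides.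

Now the single points, one functional after another. The first is B3LYP/def2-SVP, which yields a 15.8 kcal/mol barrier at B3LYP/def2-SVP//B3LYP-D3(BJ)/def2-SVP in the gas phase, in electronic energy, above the separated molecules. Beside it stands a reaction energy of -59.9 kcal/mol at B3LYP/def2-SVP//B3LYP-D3(BJ)/def2-SVP in the gas phase, in electronic energy, between the separate, relaxed molecules of the two sides. With B3LYP-D3(BJ)/def2-SVP as the reference, B3LYP/def2-SVP//B3LYP-D3(BJ)/def2-SVP gives a barrier, counted from the separated molecules, that is 7.8 kcal/mol higher, in electronic energy in the gas phase.

Another functional comes next, and the step shows a 7.3 kcal/mol barrier at PBE0-D3(BJ)/def2-SVP//B3LYP-D3(BJ)/def2-SVP in the gas phase, in electronic energy, above the separated molecules. With it comes a reaction energy of -77.5 kcal/mol at PBE0-D3(BJ)/def2-SVP//B3LYP-D3(BJ)/def2-SVP in the gas phase, in electronic energy, between the separate, relaxed molecules of the two sides. With B3LYP-D3(BJ)/def2-SVP as the reference, PBE0-D3(BJ)/def2-SVP//B3LYP-D3(BJ)/def2-SVP moves the barrier, counted from the separated molecules, by no more than 0.7 kcal/mol, in electronic energy in the gas phase: the two values count as about the same.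

The next two levels share a functional and differ in basis set. The first of the pair assigns the step a 7.9 kcal/mol barrier at M06-2X/6-31G(d)//B3LYP-D3(BJ)/def2-SVP in the gas phase, in electronic energy, above the separated molecules. Its partner on the energy of the two sides is a reaction energy of -78.8 kcal/mol at M06-2X/6-31G(d)//B3LYP-D3(BJ)/def2-SVP in the gas phase, in electronic energy, between the separate, relaxed molecules of the two sides. With B3LYP-D3(BJ)/def2-SVP as the reference, M06-2X/6-31G(d)//B3LYP-D3(BJ)/def2-SVP moves the barrier, counted from the separated molecules, by no more than 0.1 kcal/mol, in electronic energy in the gas phase: the two values count as about the same.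

The second of the pair assigns a 9.0 kcal/mol barrier at M06-2X/6-311+G(d,p)//B3LYP-D3(BJ)/def2-SVP in the gas phase, in electronic energy, above the separated molecules. Alongside it we have a reaction energy of -75.0 kcal/mol at M06-2X/6-311+G(d,p)//B3LYP-D3(BJ)/def2-SVP in the gas phase, in electronic energy, between the separate, relaxed molecules of the two sides. With B3LYP-D3(BJ)/def2-SVP as the reference, M06-2X/6-311+G(d,p)//B3LYP-D3(BJ)/def2-SVP moves the barrier, counted from the separated molecules, by no more than 1.0 kcal/mol, in electronic energy in the gas phase: the two values count as about the same.

One level remains, and on these geometries it gives a 10.9 kcal/mol barrier at ωB97X-D/6-311+G(d,p)//B3LYP-D3(BJ)/def2-SVP in the gas phase, in electronic energy, above the separated molecules. The two sides then stand at a reaction energy of -76.1 kcal/mol at ωB97X-D/6-311+G(d,p)//B3LYP-D3(BJ)/def2-SVP in the gas phase, in electronic energy, between the separate, relaxed molecules of the two sides. With B3LYP-D3(BJ)/def2-SVP as the reference, ωB97X-D/6-311+G(d,p)//B3LYP-D3(BJ)/def2-SVP gives a barrier, counted from the separated molecules, that is 2.9 kcal/mol higher, in electronic energy in the gas phase.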